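Let us start from what is drawn. Both reactants are three-membered rings of two carbons and one oxygen: `NC(=O)[C@@H:6]1[O:7][CH2:1]1` for the carbamoyl member and `O=C[C@@H:6]1[O:7][CH2:1]1` for the formyl member. The group that varies sits directly on C6, and C6 also carries H6. In the step itself C6-H6 breaks, C6-C1 breaks and C1-H6 forms, which leaves C1 as a methyl carbon on O7. As drawn, the products `[CH3:1][O+:7]=[C:6]=C(N)[O-]` and `[CH3:1][O+:7]=[C:6]=C[O-]` carry a positive formal charge on O7 and a negative one on the oxygen of the acyl group. The one change is an amino group in place of a hydrogen on the carbonyl carbon, one atom away from C6.

What would we say from the structures alone? The forecaster reasoned that the acyl oxygen must take up negative charge along the path. It thought that a plain aldehyde oxygen would accept this charge readily. The forecaster argued that the nitrogen lone pair of the amide already pushes density onto that oxygen, and it reasoned that the amide would resist becoming an enolate-type unit. The forecaster therefore expected the formyl member to have the lower barrier.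

Before any energy goes on the board, our convention: unless something else is named, an energy here is an electronic energy at ωB97M-V/def2-TZVP on geometries from B3LYP-D3(BJ)/def2-SVP in the gas phase, and a barrier is counted from the minimum at the reactant end of the path. On the ordering, the blind forecast that the formyl member would have the lower barrier holds: the barrier in electronic energy above the minimum at the reactant end of the path at ωB97M-V/def2-TZVP//B3LYP-D3(BJ)/def2-SVP in the gas phase for the carbamoyl member, 79.3 kcal/mol, is higher than that for the formyl member, 77.1 kcal/mol. The barrier in electronic energy above the minimum at the reactant end of the path at ωB97M-V/def2-TZVP//B3LYP-D3(BJ)/def2-SVP in the gas phase of the formyl member lies 2.2 kcal/mol below that of the carbamoyl member. As to the size of that gap, the blind forecast of 4.0 kcal/mol for the gap by which the formyl member would lie below the other, both barriers taken in electronic energy above the minimum at the reactant end of the path at ωB97M-V/def2-TZVP//B3LYP-D3(BJ)/def2-SVP in the gas phase, came out 1.8 kcal/mol too large, which counts as a hit.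

Now the two saddle points, bond by bond, and one more convention: bond orders are Wiberg bond orders in the IAO basis, at B3LYP-D3(BJ)/def2-SVP. The varied group stands on C6. We ask about the hydrogen leaving C6, where C6-H6 at the transition state of the formyl member, 1.54 Å, is shorter than that bond at the transition state of the carbamoyl member, 1.58 Å. For the ring bond from the same carbon, C6-C1 at the transition state of the formyl member, 1.83 Å, is shorter than that bond at the transition state of the carbamoyl member, 1.87 Å. Within each member we can set the two bonds to H6 side by side: C1-H6 at the transition state of the carbamoyl member, 1.17 Å, is shorter than C6-H6, 1.58 Å, and C1-H6 at the transition state of the formyl member, 1.18 Å, is shorter than C6-H6, 1.54 Å. In the carbamoyl case the calculation adds that at the transition state of the carbamoyl member, C1-H6 and C6-C1 are about equally far along. Across the pair, the two members are about the same in the C1-H6 distance, the share of its change in bond order that C1-H6 has made, the share of its change in bond order that C6-H6 has made and the share of its change in bond order that C6-C1 has made, all at the transition state. On position along the path, the transition state is late in both members. Where does the step end? The computed answer is that the reaction energy in electronic energy between the minima at the two ends of the path at ωB97M-V/def2-TZVP//B3LYP-D3(BJ)/def2-SVP in the gas phase for the carbamoyl member, 46.1 kcal/mol, and that for the formyl member, 45.3 kcal/mol, are about the same.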